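Follow the step `N#Cc1cccc(/[N:8]=[CH:6]/[C:1]2=[C:9]([CH3:3])CCC2)c1>>N#Cc1cccc([NH:8]/[CH:6]=[C:1]2/CCC[C:9]2=[CH2:3])c1` from the reactant end to the product end and state how high its barrier stands.

C1 and C9 are joined by the double bond of a five-membered ring. C1 carries the imine carbon C6, and C9 carries the methyl carbon C3, which bears H3. The imine nitrogen N8 carries an aryl ring with a cyano group. From the drawing, H3-N8 forms and H3-C3 breaks. C3-C9 rises to a double bond, C9-C1 drops to a single bond, C1-C6 rises to a double bond and C6-N8 drops to a single bond.

As drawn, from left to right, this step is a [1,5] sigmatropic shift of hydrogen from a methyl group, cis to the imine carbon and facing the lone pair of nitrogen, to the nitrogen of a 1-azadiene, giving a dienamine.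

The forecaster pictured one concerted stage through a cyclic arrangement of H3, C3, C9, C1, C6 and N8, with no intermediate. The forecaster reasoned that a strong carbon-hydrogen bond had to stretch while the new bond was only partly formed. It expected the nitrogen lone pair and the polarity of the imine to make N8 a better acceptor of H3 than a carbon end. The barrier should therefore lie clearly below that of an all-carbon shift. The forecaster judged the step mildly endothermic, and it reasoned that this would push the transition state toward the middle of the path. It expected H3-C3 to stretch appreciably before H3-N8 was substantially formed, so that H3-C3 would lead.

The setting, unless another is named: electronic energy, B3LYP-D3(BJ)/def2-SVP, the gas phase, with a barrier measured from the minimum at the reactant end of the path. Charges are IAO charges and bond orders are Wiberg bond orders in the IAO basis.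

Look at H3 between C3 and N8: the point at 25% of the stretch of the path in which the bonds change has an electronic energy at B3LYP-D3(BJ)/def2-SVP in the gas phase of 17.2 kcal/mol above the minimum at the reactant end of the path, with 1.65 Å for H3-N8 (bond order 0.14), 1.14 Å for H3-C3 (0.77).

Where does the transition state lie, and how do H3-C3 and H3-N8 stand there? The transition state is reached at 43% of the stretch of the path in which the bonds change. At that saddle point, the point at 43% of the stretch of the path in which the bonds change has an electronic energy at B3LYP-D3(BJ)/def2-SVP in the gas phase of 25.9 kcal/mol above the minimum at the reactant end of the path, with 1.34 Å for H3-N8 (bond order 0.43), 1.40 Å for H3-C3 (0.45). The blind forecast that the transition state would be central holds: early or late is judged here by the bond orders: on average the two forming and breaking bonds have come 51% of their way at the transition state (early under 40%, late over 60%), which makes it central; the place on the way, in per cent of the stretch, is a second measure.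

How high is the barrier? The calculation gives a barrier that comes to 30.0 kcal/mol in electronic energy above the minimum at the reactant end of the path at ωB97M-V/def2-TZVP//B3LYP-D3(BJ)/def2-SVP in the gas phase. The path itself carries a barrier that comes to 25.9 kcal/mol in electronic energy above the minimum at the reactant end of the path at B3LYP-D3(BJ)/def2-SVP in the gas phase. The blind forecast of 32.0 kcal/mol for the barrier in electronic energy above the minimum at the reactant end of the path at B3LYP-D3(BJ)/def2-SVP in the gas phase turned out 6.1 kcal/mol too high.

Do the two bonds to H3 change together or one after the other? H3-C3 and H3-N8 are about equally far along at the transition state. H3-C3 reaches half of its change at 42% of the stretch of the path in which the bonds change. H3-N8 reaches half of its change at 44% of that stretch. For the sequence of these bonds, the blind forecast that H3-C3 would change before H3-N8 along the path stays open: the calculation does not settle it. Across the whole path, the forecast that the path would run in one stage holds: the path runs in one stage.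

Then H3-N8 and H3-C3 once more: the point at 97% of the stretch of the path in which the bonds change has an electronic energy at B3LYP-D3(BJ)/def2-SVP in the gas phase of 8.6 kcal/mol above the minimum at the reactant end of the path, with 1.02 Å for H3-N8 (bond order 0.82), 1.94 Å for H3-C3 (0.05).

The point at 97% of that stretch is not the path's end: its energy stands 6.1 kcal/mol above the minimum at the product end of the path. The step carries a reaction energy of 2.5 kcal/mol in electronic energy between the minima at the two ends of the path at B3LYP-D3(BJ)/def2-SVP in the gas phase.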